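We begin with what the forecaster could see: the two structures on the board, which bonds change, the level, the medium and the question asked. What it could not see is any number of the calculation. On the board stands `C/[N+:2]([CH2-:8])=[CH:1]\c1ccccc1.FC(F)[C:4]#[CH:9]>>C[N:2]1[CH2:8][CH:9]=[C:4](C(F)F)[C@H:1]1c1ccccc1`.

The step drawn here, read from left to right, is a 1,3-dipolar cycloaddition of an azomethine ylide to an alkyne. Partner A is `[CH2-:8]/[N+:2](C)=[CH:1]/c1ccccc1`, which bears C1, N2 and C8, and partner B is `[CH:9]#[C:4]C(F)F`, which bears C4 and C9.

Let us read the drawing together. C1 bears the phenyl ring and is joined to N2, which also carries a methyl group and the methylene end, C8. The formal charges sit on N2 and C8. In partner B, C9 is the terminal carbon of the triple bond, and C4 carries the difluoromethyl group. The new bonds are C1-C4 and C8-C9, and C1-N2 drops to a single bond. The product has a ring of five atoms, N2, C1, C4, C9 and C8, with a double bond between C4 and C9.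

Now the forecaster's reasoning. The forecaster reasoned that the ylide would give electrons from its highest occupied orbital into the empty orbital of the alkyne. The forecaster thought the difluoromethyl group would pull density from the triple bond. The forecaster inferred an enthalpy barrier above the separated molecules from that interaction. The forecaster expected the largest coefficient of the empty orbital on the terminal carbon C9. It reasoned that C8 would be the most nucleophilic carbon of the ylide. It expected C1 to lag, since the phenyl ring would twist out of conjugation while C1 became a stereocentre. C8-C9 should be the shorter of the forming bonds at the saddle point, and C1-C4 should be the longer. The forecaster judged the reaction strongly exothermic. It concluded that the saddle point should lie on the reactant side, an early transition state with both forming bonds still long.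

We go to the calculation now. The saddle point carries a single imaginary frequency of 208i cm-1. Along that mode, of the stretching of the two forming bonds in the imaginary mode, C1-C4 makes up 32%, and of the stretching of the two forming bonds in the imaginary mode, C8-C9 makes up 68%.

We take the new bonds one at a time. The optimised structure has a C1-C4 distance of 2.61 Å at the transition state. The forecast of 2.50 Å for C1-C4 is 0.11 Å shorter than the calculated value and counts as a hit. At the other new bond the saddle point has a C8-C9 distance of 2.50 Å. The forecast of 2.22 Å for C8-C9 is 0.28 Å shorter than the calculated value. The closed ring has a C1-C4 distance of 1.51 Å at the product end of the path and a C8-C9 distance of 1.50 Å.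

We turn to the energies, and unless something else is named, barriers are counted from the separated molecules and given in enthalpy, in the gas phase, at ωB97M-V/def2-TZVP//B3LYP-D3(BJ)/def2-SVP. For the step as a whole, the calculation gives a -92.1 kcal/mol reaction energy in enthalpy between the separate, relaxed molecules of the two sides at ωB97M-V/def2-TZVP//B3LYP-D3(BJ)/def2-SVP in the gas phase. How high is the pass? Our first figure is a 1.3 kcal/mol barrier in enthalpy above the complex of the two partners at ωB97M-V/def2-TZVP//B3LYP-D3(BJ)/def2-SVP in the gas phase. Next on the board goes a -5.0 kcal/mol barrier in enthalpy above the separated molecules at ωB97M-V/def2-TZVP//B3LYP-D3(BJ)/def2-SVP in the gas phase. The blind forecast of 12.0 kcal/mol for the barrier in enthalpy above the separated molecules at ωB97M-V/def2-TZVP//B3LYP-D3(BJ)/def2-SVP in the gas phase lies 17.0 kcal/mol over the calculated value. The separated molecules first bind to a complex that lies 6.3 kcal/mol below them; the saddle point lies above that complex and below the separated molecules: hence the minus sign.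

Next we ask how far the bonds have changed, and the charges are IAO charges and the bond orders are of Wiberg's kind, in the IAO basis, at B3LYP-D3(BJ)/def2-SVP. The forming bonds have a bond order of 0.14 for C1-C4 at the transition state and a bond order of 0.20 for C8-C9. The bonds that the partners bring along have a bond order of 1.31 for C1-N2, a bond order of 2.67 for C4-C9 and a bond order of 1.35 for C8-N2. C1-C4 has made 12% of its change in bond order, and C8-C9 has made 16% of its change in bond order. The two forming bonds have made 14% of their change in bond order on average, and the calculation has a synchronicity of 0.85 at the transition state. Where on the path does this saddle point sit? The blind forecast that the transition state would be early holds: this is an early transition state.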